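Which bonds change in this step, and what barrier does the calculation give it?

Begin with the groups on the reacting atoms in `[CH2:1]=[S+:7][O-:8].O=C(c1ccco1)[CH:4]=[CH2:3]>>O=C(c1ccco1)[C@@H:4]1[CH2:1][S:7][O:8][CH2:3]1`. The step drawn here, read from left to right, is a 1,3-dipolar cycloaddition of a sulfine (a thiocarbonyl oxide) to an alkene. In the sulfine, C1 is a methylene end with two hydrogens, and S7 stands between C1 and O8; S7 carries the positive formal charge and O8 the negative one. The alkene partner is a ketone: C3 is its methylene end, and C4 bears one hydrogen and the carbonyl carbon. That carbonyl carbon is bonded to a furan ring, at the ring carbon next to the furan oxygen. Two bonds form: C1-C4 joins the methylene end of the sulfine to the alkene carbon bearing the carbonyl group, and O8-C3 joins the sulfine oxygen to the methylene end of the alkene. C4-C3 drops to a single bond, and C1-S7 drops to a single bond as well. The product has a ring of five atoms, C1, S7, O8, C3 and C4 in turn, with no formal charge on S7 or O8. C4 is drawn as a stereocentre.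

The level is B3LYP-D3(BJ)/def2-SVP throughout, and the kind of energy is electronic; every barrier is taken from the separated molecules; a solvent model enters by single points alone, on the geometries optimised in the gas phase. The transition state computed for this step is the exo one. This step's barrier stands at 6.3 kcal/mol in the gas phase and at 7.5 kcal/mol in a conductor-like polarizable continuum model of toluene, and the shift is +1.2 kcal/mol. With 492 steps of this class counted, the shifts centre on a median of +1.3 kcal/mol, with eight of ten inside +0.7 kcal/mol to +1.9 kcal/mol; this step belongs to those counted and lies within that span. With a further step of the class in view, the estimate of the barrier in the conductor-like model of toluene is the value in the gas phase plus 1.3 kcal/mol, in most cases within 0.6 kcal/mol (so far does the span reach from its median); the margin speaks of the shift alone and leaves open whether the continuum model is right. With this step's own numbers the rule reads 6.3 kcal/mol plus 1.3 kcal/mol, or 7.6 kcal/mol, and the calculation in the conductor-like model of toluene has 7.5 kcal/mol, so that 0.1 kcal/mol lies between the two, inside the margin; without the 1.3 kcal/mol of the rule the gap is 1.2 kcal/mol.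

How often such an estimate holds was counted on some computed cases of the class; for further cases it may hold less often.

The def2-SVP basis is too small for the bonds of oxidised sulfur. This step's gas-phase barrier is better taken from ωB97M-V/def2-TZVP, which on the same geometries gives 17.0 kcal/mol.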